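`CC[C:8]#[N+:4][CH2-:6].C[C:3]1=[CH:1]C1>>CC[C:8]1=[N:4][CH2:6][C@@:3]2(C)C[C@@H:1]12`

`[CH:8]#[N+:4][CH2-:6].C[C:3]1=[CH:1]C1>>C[C@@:3]12C[C@@H:1]1[CH:8]=[N:4][CH2:6]2`

As drawn, from left to right, either reaction is a 1,3-dipolar cycloaddition of a nitrile ylide to an alkene.

Both reactions share the alkene partner, a cyclopropene whose ring double bond joins C1 to C3, with a methyl group on C3 and a hydrogen atom on C1. Both also share the frame of the nitrile ylide: C8 is linked through N4, which carries the formal positive charge, to the methylene carbon C6, which carries the formal negative charge. Two bonds form, C8-C1 and C6-C3, and no drawn bond breaks; C1-C3 drops to a single bond, and C8-N4 drops from a triple to a double bond. The one group that differs sits on C8, an atom that gains a bond: the ethyl member has an ethyl group there, and the hydrogen member has a hydrogen atom. Each product is a bicycle in which a five-membered ring, holding a carbon-nitrogen double bond, shares an edge with a three-membered ring. The methyl group stands at a carbon shared by both rings.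

The energies at both levels rest on the geometries optimised at B3LYP-D3(BJ)/def2-SVP; every barrier below is an electronic energy in the gas phase; either member's barrier starts from the separated molecules; at 1.0 kcal/mol or less a gap counts as too close to call. At M06-2X/def2-TZVP one finds a barrier of 4.2 kcal/mol for the ethyl member and of 5.3 kcal/mol for the hydrogen member, a gap of 1.1 kcal/mol with the ethyl member as the lower. The barriers at ωB97M-V/def2-TZVP are 3.9 kcal/mol for the ethyl member and 5.2 kcal/mol for the hydrogen member: the two lie 1.3 kcal/mol apart, and the ethyl member has the lower barrier. The ethyl member's barrier moves by -0.3 kcal/mol from M06-2X/def2-TZVP to ωB97M-V/def2-TZVP, the hydrogen member's by -0.1 kcal/mol: the gap (the hydrogen member's barrier less the ethyl member's) goes from +1.1 kcal/mol to +1.3 kcal/mol and so moves by 0.2 kcal/mol. Over 72 counted pairs, made of 93 reactions of this class, a gap moves by 0.2 kcal/mol in the median where a barrier moves by 0.3 kcal/mol (sizes alone), and by 0.4 kcal/mol or less in eight pairs of ten; among the 62 pairs with a called gap at M06-2X/def2-TZVP the order is the same at ωB97M-V/def2-TZVP for 59, the other way round for none and too close to call for 3; the count holds this pair too. As for a further pair of this class, carry the gap over from M06-2X/def2-TZVP to ωB97M-V/def2-TZVP unchanged and allow 0.4 kcal/mol, which covers eight cases of ten; against a gap's 0.2 kcal/mol, a barrier's own median move is 0.3 kcal/mol: more, but not twice as much; what is counted is how the change of level carries through a pair, not the error of either level. Here the gap moves by 0.2 kcal/mol and so lies within the 0.4 kcal/mol that eight of ten keep; the pair's order holds: the ethyl member has the lower barrier at M06-2X/def2-TZVP and at ωB97M-V/def2-TZVP.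

How often such an estimate holds was counted on some computed cases of the class; for further cases it may hold less often.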